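Begin with what sits on the reacting atoms. In `[CH:5]#[N+:6][NH-:3]` you have a chain of three heavy atoms: C5 at one end carries a single hydrogen and is triple-bonded to N6, N6 in the middle bears the positive charge, and N3 at the other end carries one hydrogen and the negative charge. In `COC[CH:7]=[CH2:1]` the double bond joins C1, a methylene end, to C7, and C7 bears the methoxymethyl group. So one partner has two different ends, and the other has two different carbons.

What can these two molecules do? Each end of the chain can take one alkene carbon, and a ring of five atoms closes. There are two ways to make the pairing. On the path called substituted carbon at nitrogen, C5-C1 and N3-C7 form: `[CH:5]#[N+:6][NH-:3].COC[CH:7]=[CH2:1]>>COC[C@H:7]1[NH:3][N:6]=[CH:5][CH2:1]1`. The ring of `COC[C@@H:7]1[CH2:1][CH:5]=[N:6][NH:3]1` runs C7, N3, N6, C5, C1. On the path called substituted carbon at carbon, C5-C7 and N3-C1 form: `[CH:5]#[N+:6][NH-:3].COC[CH:7]=[CH2:1]>>COC[C@H:7]1[CH:5]=[N:6][NH:3][CH2:1]1`. The ring of `COC[C@H:7]1[CH:5]=[N:6][NH:3][CH2:1]1` runs C7, C5, N6, N3, C1. In both, C1-C7 drops to a single bond and C5-N6 drops from a triple to a double bond.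

Which pairing would you bet on from the structures alone? The forecaster reasoned that C5 would have the larger coefficient in the empty orbital of the chain. It reasoned that C5 would also be the tighter end of the chain. The forecaster judged that the methoxymethyl group would barely change the polarisation of the double bond and would act mainly through its size. It assumed that C1 would have the larger coefficient in the filled orbital of the alkene. The best overlap and the most room would then come from joining C1 to C5 and C7 to N3. The forecaster expected that the substituted carbon at nitrogen path would have the lower barrier.

What follows is electronic energy at ωB97M-V/def2-TZVP on geometries from B3LYP-D3(BJ)/def2-SVP in the gas phase wherever nothing else is named, with each barrier counted from the separated molecules. The blind forecast that the substituted carbon at nitrogen path would have the lower barrier does not hold: the barrier in electronic energy above the separated molecules at ωB97M-V/def2-TZVP//B3LYP-D3(BJ)/def2-SVP in the gas phase on the substituted carbon at carbon path, 6.7 kcal/mol, and that on the substituted carbon at nitrogen path, 7.1 kcal/mol, are about the same.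

Now walk each path to its saddle point, where the reacting atoms form a ring of five atoms. The optimised transition state of the substituted carbon at carbon path has C5-C7 at 2.30 Å and N3-C1 at 2.40 Å at the transition state of the substituted carbon at carbon path. How far have those two bonds come? As the yardstick, by bond order is meant the Wiberg bond order in the IAO basis, at B3LYP-D3(BJ)/def2-SVP. The two forming bonds have made 25% of their change in bond order on average at the transition state of the substituted carbon at carbon path. C5-C7 and N3-C1 are about equally far along at the transition state of the substituted carbon at carbon path, and the path comes to a synchronicity of 0.95 at the transition state of the substituted carbon at carbon path.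

Swap the pairing and look again. The other saddle point has C5-C1 at 2.32 Å and N3-C7 at 2.43 Å at the transition state of the substituted carbon at nitrogen path. The two forming bonds have made 24% of their change in bond order on average. At the transition state of the substituted carbon at nitrogen path, C5-C1 and N3-C7 are about equally far along, and this path comes to a synchronicity of 0.90 at the transition state of the substituted carbon at nitrogen path.

What gap do the two barriers leave between them? The barrier in electronic energy above the separated molecules at ωB97M-V/def2-TZVP//B3LYP-D3(BJ)/def2-SVP in the gas phase of the substituted carbon at nitrogen path and that of the substituted carbon at carbon path lie 0.4 kcal/mol apart, which counts as about the same. The substituted carbon at carbon path and the substituted carbon at nitrogen path lie too close to name a winner.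

Now set the two saddle points side by side. The mean share of their change in bond order that the two forming bonds have made at the transition state of the substituted carbon at carbon path, 25%, and that at the transition state of the substituted carbon at nitrogen path, 24%, are about the same. Where on the way from reactants to products do they stand? The transition state is early in both paths.

Next look at the two rings at the end of the paths, with the methoxymethyl group on a carbon joined to N3 in one and to C5 in the other. For these products, the reaction energy in electronic energy between the separate, relaxed molecules of the two sides at ωB97M-V/def2-TZVP//B3LYP-D3(BJ)/def2-SVP in the gas phase on the substituted carbon at nitrogen path, -70.8 kcal/mol, is lower than that on the substituted carbon at carbon path, -67.9 kcal/mol.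

Last, go back to the method that supplied the geometries: the barrier in electronic energy above the separated molecules at B3LYP-D3(BJ)/def2-SVP in the gas phase on the substituted carbon at carbon path, 3.6 kcal/mol, and that on the substituted carbon at nitrogen path, 3.8 kcal/mol, are about the same.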